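Student: When someone quotes "the barrier" for this cycloaddition, which number is meant?

Tutor: Start with the two molecules as drawn. The diene `[CH2:9]=[CH:5]/[CH:6]=[CH:8]/Br` carries a bromine on its end carbon C8, while its other end, C9, is a plain methylene. In `C=CC(=O)[CH:7]=[CH2:1]` the reacting alkene runs from C7 to C1; C7 is bonded to the carbonyl carbon, which bears a second vinyl group on its far side. Two bonds form, C9-C1 and C8-C7, and they close a six-membered carbocycle in `C=CC(=O)[C@H]1CCC=C[C@H]1Br`, with the bromine and the acyl group on neighbouring ring carbons. The reacting atoms form a ring of six at the endo transition state, where the ketone carbonyl group is s-cis to the reacting C7-C1 double bond.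

From the structures alone, the forecaster reasoned that the carbonyl group should make the alkene the activated partner, and it thought the bromine would leave the diene roughly neutral to slightly activated. It therefore expected a barrier typical of such an activated pair. The forecaster argued that trading two pi bonds for two sigma bonds should release much energy, and it expected the lost conjugation of the consumed alkene to temper that release.

Now a convention is needed: energies are given in electronic energy at ωB97M-V/def2-TZVP//B3LYP-D3(BJ)/def2-SVP in the gas phase, unless something else is named, and a barrier is counted from the separated molecules. At the saddle point the calculation finds a barrier in electronic energy above the separated molecules at ωB97M-V/def2-TZVP//B3LYP-D3(BJ)/def2-SVP in the gas phase that comes to 14.3 kcal/mol. The blind forecast of 17.5 kcal/mol for the barrier in electronic energy above the separated molecules at ωB97M-V/def2-TZVP//B3LYP-D3(BJ)/def2-SVP in the gas phase came out 3.2 kcal/mol too high. Across the whole step comes a -48.2 kcal/mol reaction energy in electronic energy between the separate, relaxed molecules of the two sides at ωB97M-V/def2-TZVP//B3LYP-D3(BJ)/def2-SVP in the gas phase. On that second quantity, the blind forecast of -37.0 kcal/mol for the reaction energy in electronic energy between the separate, relaxed molecules of the two sides at ωB97M-V/def2-TZVP//B3LYP-D3(BJ)/def2-SVP in the gas phase came out 11.2 kcal/mol too high.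

Next, the kind of energy. With vibrations in their ground state included, the same saddle point shows a barrier in electronic energy with zero-point energy above the separated molecules at ωB97M-V/def2-TZVP//B3LYP-D3(BJ)/def2-SVP in the gas phase that comes to 16.2 kcal/mol. Thermal terms lead to a barrier in enthalpy above the separated molecules at ωB97M-V/def2-TZVP//B3LYP-D3(BJ)/def2-SVP in the gas phase that comes to 15.3 kcal/mol. The free energy of activation is the difference in free energy between the transition state and the chosen starting point, and it is the quantity that enters a rate expression. Here it appears as a barrier in free energy (harmonic, 1 atm) above the separated molecules at ωB97M-V/def2-TZVP//B3LYP-D3(BJ)/def2-SVP in the gas phase that comes to 29.3 kcal/mol. Handling the soft vibrations differently yields a barrier in free energy (low modes after Grimme, 1 atm) above the separated molecules at ωB97M-V/def2-TZVP//B3LYP-D3(BJ)/def2-SVP in the gas phase that comes to 30.0 kcal/mol. A change of standard state brings a barrier in free energy (harmonic, 1 M) above the separated molecules at ωB97M-V/def2-TZVP//B3LYP-D3(BJ)/def2-SVP in the gas phase that comes to 27.4 kcal/mol.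

Finally, the starting point of the count. The two partners can meet in a complex, and from there the computed climb is a barrier in electronic energy above the complex of the two partners at ωB97M-V/def2-TZVP//B3LYP-D3(BJ)/def2-SVP in the gas phase that comes to 16.9 kcal/mol.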